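How high is the barrier of this step? Before any energy, turn to the drawing and read it atom by atom.

`[Pd:3]<-1([c:6]2cccc(c2)SC[C@@H]2CCCC[C@H]2C(=O)NCC#N)([Br:5])(<-[P:4](C(C)C)(C(C)C)C(C)C)<-[CH2:2]=[CH:1]1C(=O)OC>>[Pd:3]<-1<-2(<-[P:4](C(C)C)(C(C)C)C(C)C)([Br:5])[C@@H:1]([CH2:2][c:6]13[cH]2ccc(c3)SC[C@H]1[C@H](C(NCC#N)=O)CCCC1)C(=O)OC`

The origin of structures and energies is a neural network potential named OrbMol v2.

Take the starting complex first. Pd3 holds the aryl carbon C6 by a single bond, and the alkene C1-C2 lends its electrons to the metal side-on. That alkene is an acrylate: C1 carries a methyl ester, and C2 is a terminal methylene. At the carbon meta to C6, the aryl ring bears a sulfur atom, which leads through one methylene to a cyclohexane ring. The neighbouring carbon of that cyclohexane carries an amide whose nitrogen bears a cyanomethyl group, and this whole tail passes through the step unchanged.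

What else sits on the metal? At the start Pd3 carries triisopropylphosphine and bromide.

What kind of step is this? What happens here is an insertion of an alkene into a bond between palladium and an aryl carbon.

Which atoms move? In the drawing C6-C2 forms while Pd3-C2 breaks and Pd3-C6 loosens. In the end complex, C2 is a methylene between C1 and C6, and C1 sits on Pd3 by a single bond, with its ester still attached.

This is one step of the cycle, from a complex treated as formed.

Now for what the drawing leaves open. Which ligand stands across from which? At the start C6 stands across Pd3 from Br5, at the end C1 from P4, and no rearranged form was calculated. Must the alkene turn before it can react? The alkene starts in the plane of the other ligands, so no turn from an upright form is in the barrier. Where does the ring go once the new bond exists? The ring that moved stays on Pd3 at the end, side-on through C6 and its neighbour.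

Let the distances tell the shape at the three points. What happens at the forming bond? At the top of the barrier C6-C2 measures 1.97 Å; it is 2.66 Å in the starting form and 1.51 Å in the final form. And the bonds to the metal? Pd3-C6 is 2.01 Å in the starting form and 2.11 Å at the top of the barrier. Pd3-C2 runs from 2.38 Å in the starting form to 2.31 Å at the top of the barrier and to 2.71 Å in the final form. Pd3-C1 is 2.12 Å at the top of the barrier and 2.06 Å in the final form. What of the alkene itself? C1-C2 is 1.35 Å in the starting form, 1.42 Å at the top of the barrier and 1.52 Å in the final form. And the two bystanders on the metal? Pd3-P4 passes from 2.31 Å through 2.36 Å at the top of the barrier to 2.43 Å. In the starting form Pd3-Br5 is 2.56 Å, at the top of the barrier 2.49 Å, in the final form 2.45 Å.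

OrbMol v2 imitates ωB97M-V/def2-TZVPD, and a small network trained at that level on similar steps corrected its electronic energies.

Now to the energies, and to the opening question.

Counting starts at the first minimum, in gas-phase electronic energy.

The path from start to end passes through a saddle point 10.7 kcal/mol above the start.

A single initial conformer stands behind the barrier.

The second minimum sits 9.1 kcal/mol below the first.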